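`CO[C:8]1=[CH:4][C@H:7](c2ccccc2)[N:3]=[N:6][CH2:9]1`

Start with what hangs on the ring. C7 carries the phenyl group and one hydrogen, is drawn as a stereocentre, and is bonded to N3. C9 is a methylene carbon bonded to N6. Its other neighbour, C8, carries the methoxy group and is joined by a double bond to C4, which is bonded to C7. C4 sits between C7 and C8 and carries one hydrogen. The ring is six-membered. N3 and N6 sit side by side in it, doubly bonded to each other.

The reaction as drawn is `CO[C:8]1=[CH:4][C@H:7](c2ccccc2)[N:3]=[N:6][CH2:9]1>>CO[C:8](/[CH:4]=[CH:7]\c1ccccc1)=[CH2:9].[N:3]#[N:6]`. As drawn, from left to right, this step is a retro-Diels-Alder loss of dinitrogen from a 3,6-dihydropyridazine to a diene. Two bonds break, C7-N3 and C9-N6. In the drawing, C7-C4 rises to a double bond, C8-C9 rises to a double bond, and C4-C8 drops to a single bond. N6-N3, drawn double in the ring, is drawn triple in `N#N`. What remains is the diene `[CH2:9]=[C:8](/[CH:4]=[CH:7]\c1ccccc1)OC`, with the methoxy group on C8, the phenyl group on C7 and C9 as its methylene end.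

That much comes from the drawing. The rest takes a calculation. In what comes next, unless something else is named, an energy here is an electronic energy at B3LYP-D3(BJ)/def2-SVP in the gas phase and a barrier is counted from the minimum at the reactant end of the path. As for the bonds, the charges are IAO charges and the bond orders are of Wiberg's kind, in the IAO basis.

Now keep an eye on the two carbons that let go of nitrogen. Where does the transition state lie? The transition state comes at 32% of the stretch of the path in which the bonds change. For C7 and C9, the two ring carbons bonded to nitrogen, at 32% of the stretch of the path in which the bonds change, the electronic energy at B3LYP-D3(BJ)/def2-SVP in the gas phase is 11.5 kcal/mol above the minimum at the reactant end of the path, with C7-N3 at 1.97 Å (bond order 0.49), C9-N6 at 1.77 Å (0.64).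

How high is that climb? The climb in the calculation comes out as a barrier of 11.5 kcal/mol above the minimum at the reactant end of the path, in electronic energy at B3LYP-D3(BJ)/def2-SVP in the gas phase. Beside it stands a barrier of 16.3 kcal/mol above the minimum at the reactant end of the path, in electronic energy at ωB97M-V/def2-TZVP//B3LYP-D3(BJ)/def2-SVP in the gas phase.

How far have the two breaking bonds gone at that point, in bond order? The two breaking bonds have made 41% of their change in bond order at the transition state, on average: by that measure (under 40% early, over 60% late) it is central; where it lies on the way, in per cent of the stretch, is another measure. The path has a single stage.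

Then look again at C7 and N3, and at C9 and N6: at 97% of the stretch of the path in which the bonds change, the electronic energy at B3LYP-D3(BJ)/def2-SVP in the gas phase is 16.9 kcal/mol below the minimum at the reactant end of the path, with C7-N3 at 2.53 Å (bond order 0.05), C9-N6 at 2.49 Å (0.06). From the point at 97% of that stretch the energy has 12.9 kcal/mol yet to fall to the minimum at the product end of the path. The step as drawn has a reaction energy of -29.8 kcal/mol between the minima at the two ends of the path, in electronic energy at B3LYP-D3(BJ)/def2-SVP in the gas phase.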